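Study note on one step. The forecaster could see the drawn structures, the bonds that change, the level, the medium and the question; it could see no number from the calculation. So I start where it started, with the drawing. The step: `COc1cccc([NH2+:1][BH3-:8])c1.[CH2:5]=[O:7]>>COc1cccc([NH:1][BH2:8])c1.[CH3:5][OH:7]`. The step drawn here, read from left to right, is a transfer of two hydrogens from an amine borane to a carbonyl group. Partner A is `[BH3-:8][NH2+:1]c1cccc(OC)c1`, which bears H1, N1, H8 and B8, and partner B is `[CH2:5]=[O:7]`, which bears C5 and O7.

Reading the left side: N1 carries the aryl ring, B8 and two hydrogens, one of them H1. B8 carries three hydrogens, one of them H8. Formally nitrogen is positive and boron negative. The ring also has a methoxy group meta to N1. In formaldehyde, C5 is doubly bonded to O7. On the right both formal charges are gone, the former H8 is bonded to C5 and the former H1 is bonded to O7, so the carbonyl has become methanol. Two bonds form, H1-O7 and H8-C5. Two bonds break, H1-N1 and B8-H8. C5-O7 drops to a single bond.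

The forecaster reasoned that the aryl group on N1 would make the nitrogen-hydrogen bond more acidic and help the proton move. It thought that the same group would also drain electron density from nitrogen and through it from boron. That drain should leave B8-H8 less hydridic and the hydride transfer harder. It thought that the meta methoxy group would matter little for the reacting atoms. The forecaster judged that hydride delivery to C5 should be easy on a carbonyl as electrophilic as formaldehyde. The barrier was expected to sit somewhat above that of the parent system. For the saddle point the forecaster pictured the hydride transfer running ahead of the proton transfer. The forecaster expected B8-H8 to be clearly stretched and the H1-O7 contact to be still fairly long. The forecaster reasoned that the step would be exothermic with both hydrogens in motion. It concluded that the transition state would be central.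

Now the calculation, bond by bond. The path runs in one stage, and the saddle point has a single imaginary frequency of 562i cm-1. Two shares of that mode belong to the bonds that form: H8-C5 makes up 44% of the stretching of the four forming and breaking bonds in the imaginary mode, and H1-O7 makes up 28% of the stretching of the four forming and breaking bonds in the imaginary mode. For the bonds that break, B8-H8 makes up 17% of the stretching of the four forming and breaking bonds in the imaginary mode, and H1-N1 makes up 11% of the stretching of the four forming and breaking bonds in the imaginary mode.

Next come the lengths, beginning on boron. The bond from boron to its departing hydrogen shows B8-H8 at 1.23 Å at the reactant end of the path, then B8-H8 at 1.36 Å at the transition state. The forecast of 1.40 Å for B8-H8 is 0.04 Å longer than the calculated value and counts as a hit. The same hydrogen on its way to carbon shows H8-C5 at 1.41 Å, then H8-C5 at 1.11 Å at the product end of the path. On the nitrogen side the optimised structure has H1-N1 at 1.03 Å at the reactant end of the path, then H1-N1 at 1.12 Å at the transition state. Oxygen comes next, with H1-O7 at 0.97 Å at the product end of the path beside H1-O7 at 1.43 Å at the transition state. The forecast of 1.45 Å for H1-O7 is 0.02 Å longer than the calculated value and counts as a hit.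

How far has each bond come? The bond orders are of Wiberg's kind, in the IAO basis, at B3LYP-D3(BJ)/def2-SVP. The bonds around H8 come out as B8-H8 with a bond order of 0.53 at the transition state and H8-C5 with a bond order of 0.41. Around H1 the calculation has H1-N1 with a bond order of 0.64 and H1-O7 with a bond order of 0.25. Between the heavy atoms there are C5-O7 with a bond order of 1.43 and B8-N1 with a bond order of 0.87. In terms of progress, B8-H8 has covered 44% of the way to its product bond order, and H8-C5 has covered 42% of the way to its product bond order. Around H1, H1-O7 has covered 25% of the way to its product bond order, and H1-N1 has covered 24% of the way to its product bond order. On average the four forming and breaking bonds stand at 34% of their change in bond order. The blind forecast that the transition state would be central does not hold: the saddle point is early.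

Now the frontier orbitals of the two partners. Partner A has the HOMO of partner A at -6.5 eV at B3LYP-D3(BJ)/def2-SVP and the LUMO of partner A at -0.8 eV at B3LYP-D3(BJ)/def2-SVP. Partner B has the HOMO of partner B at -7.4 eV at B3LYP-D3(BJ)/def2-SVP and the LUMO of partner B at -1.3 eV at B3LYP-D3(BJ)/def2-SVP. The gap from the HOMO of partner B to the LUMO of partner A at B3LYP-D3(BJ)/def2-SVP, 6.6 eV, is larger than the gap from the HOMO of partner A to the LUMO of partner B at B3LYP-D3(BJ)/def2-SVP, 5.3 eV.

Energies now: the level is PBE0-D3(BJ)/def2-TZVP//B3LYP-D3(BJ)/def2-SVP in the gas phase and the energies are given in electronic energy, unless something else is named; a barrier is counted from the complex of the two partners. What does reaching the geometry of the saddle point cost each partner? The electronic distortion energy of partner B at B3LYP-D3(BJ)/def2-SVP in the gas phase, 11.2 kcal/mol, is smaller than that of partner A, 16.5 kcal/mol. Set against that stands an electronic interaction energy of -34.2 kcal/mol between the two distorted partners at the transition state at B3LYP-D3(BJ)/def2-SVP in the gas phase. Across the whole step the calculation arrives at a -28.2 kcal/mol reaction energy in electronic energy between the minima at the two ends of the path at PBE0-D3(BJ)/def2-TZVP//B3LYP-D3(BJ)/def2-SVP in the gas phase. How high is the climb from the complex? The calculation lands on a barrier in electronic energy above the complex of the two partners at PBE0-D3(BJ)/def2-TZVP//B3LYP-D3(BJ)/def2-SVP in the gas phase that comes to 3.9 kcal/mol. The blind forecast of 20.0 kcal/mol for the barrier in electronic energy above the complex of the two partners at PBE0-D3(BJ)/def2-TZVP//B3LYP-D3(BJ)/def2-SVP in the gas phase lies 16.1 kcal/mol over the calculated value.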